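When I read a scheme, I start with what hangs on the atoms that have to react: `[CH:1]#[N+:2][NH-:4].CCC[C:6]1=[CH:8]CCCC1>>CCC[C@:6]12CCCC[C@H:8]1[CH:1]=[N:2][NH:4]2`. In the first partner, C1 carries one hydrogen, N4 carries one hydrogen, and N2 between them carries no group at all. In the alkene, C6 carries the propyl chain and is a member of the six-membered ring. C8, its neighbour across the double bond, carries one hydrogen and belongs to that same ring.

As drawn, from left to right, this step is a 1,3-dipolar cycloaddition of a nitrile imine to an alkene.

From the drawing, C1-C8 forms, N4-C6 forms, C1-N2 drops from a triple to a double bond, and C8-C6 drops to a single bond. C6 ends up bonded to four atoms, none of them hydrogen, and C8 keeps its hydrogen. The product has a new five-membered ring of C1, N2, N4, C6 and C8, fused to the original six-membered ring along C8-C6.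

The saddle point and the minima on both sides were optimised at B3LYP-D3(BJ)/def2-SVP, and at the saddle point the reacting atoms form a ring of five atoms. The other levels are single points on those optimised structures. How high is the barrier for this step at each level? How far apart do the levels put it? And what reaction energy goes with each?

Energies are given in electronic energy at B3LYP-D3(BJ)/def2-SVP in the gas phase and a barrier is counted from the separated molecules, unless something else is named. For the level of the geometry, the calculation gives a barrier of 7.4 kcal/mol at B3LYP-D3(BJ)/def2-SVP in the gas phase, in electronic energy, above the separated molecules. One single point on the optimised structures yields a barrier of 13.3 kcal/mol at M06-2X/def2-TZVP//B3LYP-D3(BJ)/def2-SVP in the gas phase, in electronic energy, above the separated molecules. The second single point comes out at a barrier of 7.3 kcal/mol at PBE0-D3(BJ)/def2-SVP//B3LYP-D3(BJ)/def2-SVP in the gas phase, in electronic energy, above the separated molecules.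

Now the whole step, from the starting molecules to the fused product. The level of the geometry has a -61.7 kcal/mol reaction energy at B3LYP-D3(BJ)/def2-SVP in the gas phase, in electronic energy, between the separate, relaxed molecules of the two sides. The first single point brings a -63.5 kcal/mol reaction energy at M06-2X/def2-TZVP//B3LYP-D3(BJ)/def2-SVP in the gas phase, in electronic energy, between the separate, relaxed molecules of the two sides. The second has a -70.6 kcal/mol reaction energy at PBE0-D3(BJ)/def2-SVP//B3LYP-D3(BJ)/def2-SVP in the gas phase, in electronic energy, between the separate, relaxed molecules of the two sides.

What does each single point do to the barrier, set against the level of the geometry? Taking them in the order used above, in electronic energy in the gas phase, the change from B3LYP-D3(BJ)/def2-SVP to M06-2X/def2-TZVP//B3LYP-D3(BJ)/def2-SVP raises the barrier, counted from the separated molecules, by 5.9 kcal/mol. For the second single point, in electronic energy in the gas phase, the change from B3LYP-D3(BJ)/def2-SVP to PBE0-D3(BJ)/def2-SVP//B3LYP-D3(BJ)/def2-SVP moves the barrier, counted from the separated molecules, by 0.1 kcal/mol: the two values count as about the same.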